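`C[N+:6](=[CH2:1])[N-:5]C(=O)C(F)(F)F.CCC[CH:7]=[CH2:9]`

On N5 of the azomethine imine `C[N+:6](=[CH2:1])[N-:5]C(=O)C(F)(F)F` sits a trifluoroacetyl group: a carbonyl carbon bonded to N5 and to a trifluoromethyl group. Next to it, N6 bears a methyl group and a double bond to C1, a methylene carbon. N6 carries the formal positive charge and N5 the formal negative charge. The alkene `CCC[CH:7]=[CH2:9]` has a propyl group and one hydrogen on C7, while C9 is a methylene end with two hydrogens. The reaction as drawn is `C[N+:6](=[CH2:1])[N-:5]C(=O)C(F)(F)F.CCC[CH:7]=[CH2:9]>>CCC[C@H:7]1[N:5](C(=O)C(F)(F)F)[N:6](C)[CH2:1][CH2:9]1`. The step drawn here, read from left to right, is a 1,3-dipolar cycloaddition of an azomethine imine to an alkene. Two bonds form. C1-C9 links the methylene carbon of the azomethine imine to the methylene end of the alkene, and N5-C7 links the acylated nitrogen to the carbon that bears the propyl group. C1-N6 drops to a single bond. C9-C7 drops to a single bond. The product `CCC[C@H:7]1[N:5](C(=O)C(F)(F)F)[N:6](C)[CH2:1][CH2:9]1` contains a five-membered ring of N5, N6, C1, C9 and C7, with no formal charge on either nitrogen. In this product C7 is bonded to the propyl group, one hydrogen, C9 and N5, and it is drawn as a stereocentre with one defined configuration. The saddle point of the step has the exo shape, with propyl as the reference group. Nothing was optimised in a solvent model: the gas-phase geometries are kept, and the energy in such a model is computed on them as they are; every barrier here is an electronic energy at B3LYP-D3(BJ)/def2-SVP; every barrier is taken from the separated molecules. The barrier of this step is 2.5 kcal/mol in the gas phase, 4.0 kcal/mol in a conductor-like polarizable continuum model of toluene, and the shift is +1.5 kcal/mol. Looking at all 339 counted steps of this class, eight of ten shifts lie from +0.9 kcal/mol to +2.8 kcal/mol, around a median of +1.9 kcal/mol; this step belongs to those counted and lies within that span. As for a further step of this class, add 1.9 kcal/mol to the value in the gas phase, and the result estimates that step's barrier in the conductor-like model of toluene, plus or minus 1.0 kcal/mol (so far does the span reach from its median); the margin is on the shift alone, not on how true the continuum model is; more than half of the median shift is margin here (1.0 kcal/mol of 1.9 kcal/mol): the direction carries to a further step, the size much less so. On the present step 2.5 kcal/mol plus 1.9 kcal/mol comes out at 4.4 kcal/mol; the barrier computed in the conductor-like model of toluene is 4.0 kcal/mol, and that leaves 0.4 kcal/mol, inside the margin; with nothing added the gap would be 1.5 kcal/mol. With the geometries unchanged, a better level, ωB97M-V/def2-TZVP, gives this step a gas-phase barrier of 9.7 kcal/mol.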